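`FC(F)(F)O/[C:5](=[CH:4]/[CH:1]=[CH2:9])[CH:6]=[CH2:3]>>FC(F)(F)O[C:5]1=[CH:6][CH2:3][CH2:9][CH:1]=[CH:4]1`

`N#Cc1cccc(/[C:5](=[CH:4]/[CH:1]=[CH2:9])[CH:6]=[CH2:3])c1>>N#Cc1cccc([C:5]2=[CH:6][CH2:3][CH2:9][CH:1]=[CH:4]2)c1`

One class holds both reactions shown: taken from left to right as drawn, either one is a 6 pi electrocyclic ring closure.

Both the trifluoromethoxy member and the 3-cyanophenyl member are built on one carbon skeleton, a chain of six carbons that runs C3, C6, C5, C4, C1, C9. On the left-hand side of each reaction stands this open chain, with double bonds at C6-C3, C4-C5 and C9-C1 and single bonds at C5-C6 and C1-C4. On the right-hand side stands a molecule with a six-membered ring of carbons. The right-hand side has one bond that the left-hand side lacks: C9-C3 forms and joins the two ends of the chain. C6-C3, C4-C5 and C9-C1 each drops to a single bond, while C5-C6 and C1-C4 each rises to a double bond. The one group changed from member to member is the group on C5: a trifluoromethoxy group, attached through its oxygen, or a 3-cyanophenyl group, attached through a ring carbon. On each side that group sits directly on an atom whose bonds change. On each side, too, C6 stands between C5 and C3, one end of the new bond C9-C3.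

Lower means further towards the negative; at 1.0 kcal/mol or less apart, two reaction energies are too close to call; the level B3LYP-D3(BJ)/def2-SVP and electronic energy are common to the four reaction energies; one definition serves both members: right-hand side less left-hand side, taken between the reactant and the product, each at its lowest located minimum; the structures of reactants and products were optimised once, in the gas phase, and both media use them.

The trifluoromethoxy member has a reaction energy of -17.2 kcal/mol in the gas phase, the 3-cyanophenyl member one of -18.8 kcal/mol; the difference comes to 1.6 kcal/mol, and the lower value belongs to the 3-cyanophenyl member.

In a conductor-like polarizable continuum model of toluene the trifluoromethoxy member shows a reaction energy of -16.6 kcal/mol, the 3-cyanophenyl member one of -18.5 kcal/mol: a difference of 1.9 kcal/mol, and the 3-cyanophenyl member lies lower.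

Run the 3-cyanophenyl member's reaction forwards and the trifluoromethoxy member's backwards, on paper: the energy of that exchange is the 3-cyanophenyl member's reaction energy less the trifluoromethoxy member's.

Between the gas phase and the conductor-like model of toluene the shifts in reaction energy are +0.6 kcal/mol for the trifluoromethoxy member, +0.3 kcal/mol for the 3-cyanophenyl member; the difference between the two changes by 0.3 kcal/mol, from -1.6 kcal/mol to -1.9 kcal/mol.

In this class, where 108 pairs of 88 reactions are counted, 0.1 kcal/mol is the median size of a difference's change, 0.2 kcal/mol that of a reaction energy's shift; in eight pairs out of ten the change is 0.3 kcal/mol or less; for the 81 pairs that can be ranked in the gas phase, the ranking in the conductor-like model of toluene is the same in 77, reversed in none and too close to call in 4; that count includes this pair.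

In the case of one more pair from this class, estimate the difference in the conductor-like model of toluene by the one in the gas phase; eight times out of ten the two lie within 0.3 kcal/mol; the lower member stays the lower in 77 of 81 pairs that can be ranked; for a single reaction energy the median shift is 0.2 kcal/mol, two times the difference's 0.1 kcal/mol or more; the counts compare one setting with the other and give no verdict on the continuum model.

This pair: a change of 0.3 kcal/mol in the difference, within the 0.3 kcal/mol that covers eight pairs in ten; the 3-cyanophenyl member stays the lower member, in the gas phase and in the conductor-like model of toluene.

How often such an estimate holds was counted on some computed cases of the class; for further cases it may hold less often.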